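Begin with what the forecaster could see, and what it could not. It had the structures, the bonds that change, the level and the medium in front of it, and that was all: no energy, no length, no number of any kind from the calculation. You are in that position now, so start where it started. Here is the reaction as drawn: `FC(F)(F)c1ccc(-c2cc[c:1]([N+:4]#[C-:8])cc2)cc1>>FC(F)(F)c1ccc(-c2cc[c:1]([C:8]#[N:4])cc2)cc1`. The step drawn here, read from left to right, is a rearrangement of an isocyanide to a nitrile.

What can you read off the drawing? Atom C1 is a carbon of a benzene ring. On the left it carries N4, and N4 carries the terminal carbon C8. On the right C1 carries C8, and C8 carries N4: the same two atoms, turned end for end. Opposite C1 in that ring stands a second benzene ring, and this second ring bears a trifluoromethyl group at the position opposite the link. Formal charges mark the left side, plus on N4 and minus on C8, and the right side has none. Two bonds change. C1-C8 forms and C1-N4 breaks. The rest of the molecule is drawn unchanged.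

How would you get from there to a transition state? The forecaster pictured a triangle, with C1 bridged by both N4 and C8. It expected the isocyano unit to swing from an end-on to a side-on arrangement. The forecaster reasoned that the substituted biphenyl would withdraw electron density mildly from C1. That pull should slightly disfavor positive character at C1 and should slightly stabilize negative character on the migrating fragment, and the forecaster concluded that the two effects would roughly cancel. The barrier should then lie close to that of a generic aryl isocyanide. The forecaster thought that the ring could also interact with the side-on fragment, and that this should ease the step somewhat.

What about the triangle itself? The forecaster expected it to be nearly isosceles. Both C1-N4 and C1-C8 would be clearly stretched, with C1-N4 a little shorter than C1-C8. The forecaster concluded that the two partial bonds would be comparably stretched, so that the transition state should be central.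

Now open the calculation. Does anything stand between the two ends of the path? Along the path the bonds change in one stage.

Take the breaking bond, C1-N4. The calculation has C1-N4 at 1.38 Å at the reactant end of the path and C1-N4 at 1.78 Å at the transition state. The forecast of 1.82 Å for C1-N4 was 0.04 Å too long, which counts as a hit.

Now the new bond, C1-C8. The optimised structure has C1-C8 at 1.43 Å at the product end of the path and C1-C8 at 1.63 Å at the transition state. The forecast of 1.88 Å for C1-C8 was 0.25 Å too long.

How far have the two bonds come at that point? Here the charges are IAO charges and the bond orders are of Wiberg's kind, in the IAO basis, at B3LYP-D3(BJ)/def2-SVP. The calculation assigns a bond order of 0.69 for C1-C8 at the transition state and a bond order of 0.45 for C1-N4. As for progress, C1-C8 has made 62% of its change in bond order, and C1-N4 has made 59% of its change in bond order. On average the two forming and breaking bonds stand at 61% of their change in bond order. Where on the path does that place the saddle point? The blind forecast that the transition state would be central does not hold: this is a late transition state.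

That leaves the energies, and you need their terms before any value. For all that comes next, the level is ωB97M-V/def2-TZVP//B3LYP-D3(BJ)/def2-SVP in the gas phase and the energies are given in electronic energy, unless something else is named; a barrier is counted from the minimum at the reactant end of the path. How do the two ends of the path compare? The calculation gives a reaction energy of -19.7 kcal/mol in electronic energy between the minima at the two ends of the path at ωB97M-V/def2-TZVP//B3LYP-D3(BJ)/def2-SVP in the gas phase.

What happens when you surround the molecule with a continuum? Going from the gas phase to the SMD (solvation model based on density) continuum model of acetonitrile at B3LYP-D3(BJ)/def2-SVP, in electronic energy, moves the barrier, counted from the reactant at its lowest located minimum, by 0.5 kcal/mol, which counts as about the same. Next, going from the gas phase to the SMD (solvation model based on density) continuum model of toluene at B3LYP-D3(BJ)/def2-SVP, in electronic energy, moves the barrier, counted from the reactant at its lowest located minimum, by 0.3 kcal/mol, which counts as about the same.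

And how high is the climb itself? On the geometries optimised at B3LYP-D3(BJ)/def2-SVP, the saddle point's and those of the minima on both sides, the barrier in electronic energy above the minimum at the reactant end of the path in the gas phase comes to 42.0 kcal/mol at B3LYP-D3(BJ)/def2-SVP, 39.3 kcal/mol at B3LYP-D3(BJ)/def2-TZVP, 41.1 kcal/mol at PBE0-D3(BJ)/def2-SVP, 38.9 kcal/mol at ωB97X-D/def2-TZVP and 37.2 kcal/mol at ωB97M-V/def2-TZVP. The blind forecast of 38.0 kcal/mol for the barrier in electronic energy above the minimum at the reactant end of the path at ωB97M-V/def2-TZVP//B3LYP-D3(BJ)/def2-SVP in the gas phase was 0.8 kcal/mol too high, which counts as a hit.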